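Take the reaction as drawn, `CS[CH:3]=[C:7]=O.C[C:5]1=[CH:8]C1>>CS[C@@H:3]1[C:7](=O)[C@H:8]2C[C@@:5]12C`, and read off what sits on and next to the reacting atoms. The step drawn here, read from left to right, is a [2+2] cycloaddition of a ketene with an alkene to a cyclobutanone.

What does the ketene `CS[CH:3]=[C:7]=O` bring? Its chain of double bonds runs from C3 through C7 to a terminal oxygen. C3 carries one hydrogen and a methylthio group, attached through sulfur. C7 has no substituent of its own: its neighbours are C3 and that oxygen.

And the alkene, `C[C:5]1=[CH:8]C1`? It is a methylcyclopropene, a three-membered ring of carbon atoms with the double bond between C5 and C8. C5 carries a methyl group and C8 carries one hydrogen. The third ring atom, a methylene carbon, is bonded to both of them. Neither molecule carries a formal charge as drawn.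

Which atoms pair up? Read the labels: C3 meets C5, and C7 meets C8. The C3-C5 bond forms between the carbon bearing sulfur and the carbon bearing the methyl group. The C7-C8 bond forms between the central ketene carbon and the ring carbon bearing hydrogen. So two bonds form. What becomes of the double bonds at the reacting atoms? C3-C7 drops to a single bond, and C8-C5 drops to a single bond.

What is new in the product, `CS[C@@H:3]1[C:7](=O)[C@H:8]2C[C@:5]21C`? It has a four-membered ring of C3, C7, C8 and C5, with C7 as its carbonyl carbon, fused to the three-membered ring along C8-C5. C5 now has four carbon neighbours. The product is drawn with a defined configuration at C3, C5 and C8.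

In this class two molecules meet at the saddle point; level, geometries and harmonic frequencies: B3LYP-D3(BJ)/def2-SVP, gas phase; both barriers count from the separated molecules. Added here is the change in zero-point energy, the energy that a molecule's vibrations keep even at absolute zero. This reaction's barrier: 9.4 kcal/mol in electronic energy, 10.6 kcal/mol with zero-point energy; the correction is +1.2 kcal/mol. 86 reactions of the class are counted: their median correction is +1.4 kcal/mol, and four of five run from +0.9 kcal/mol to +1.9 kcal/mol. For a further reaction of the class: its electronic barrier plus 1.4 kcal/mol, margin 0.5 kcal/mol: enough in at least four of five counted reactions. For this reaction the sum is 10.8 kcal/mol, the computed barrier 10.6 kcal/mol: a gap of 0.2 kcal/mol, inside the margin.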